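`CC(C)(C)[CH2:9][CH2:5][O:7][C:3](C(F)(F)F)=[O:4]>>CC(C)(C)[CH:9]=[CH2:5].FC(F)(F)[C:3](=[O:7])[OH:4]`

`FC(F)(F)[C:3](=[O:4])[O:7][CH2:5][CH2:9]C(F)(F)F>>FC(F)(F)[C:3]([OH:4])=[O:7].FC(F)(F)[CH:9]=[CH2:5]`

The two reactions drawn here belong to one class: read from left to right, each is an ester pyrolysis (syn elimination of an acid from a carboxylic or carbonic ester).

Both reactions start from a trifluoroacetate ester and share one set of reacting atoms. In each, C3 carries a trifluoromethyl group, the carbonyl oxygen O4 and the ester oxygen O7; O7 is joined to the methylene carbon C5, and C5 to C9, which bears the hydrogen H9. The reactant of the 3,3-dimethylbutyl member is 3,3-dimethylbutyl trifluoroacetate, and that of the 3,3,3-trifluoropropyl member is 3,3,3-trifluoropropyl trifluoroacetate. In both, the H9-O4 bond forms, while the H9-C9 and C5-O7 bonds break. C9-C5 rises to a double bond, O7-C3 rises to a double bond and C3-O4 drops to a single bond. At the transition state, H9, O4, C3, O7, C5 and C9 form a ring of six atoms. The one group that is changed sits on C9, a reacting atom that loses its bond to H9: a tert-butyl group in the 3,3-dimethylbutyl member, a trifluoromethyl group in the 3,3,3-trifluoropropyl member. Each member gives trifluoroacetic acid, with O4 bearing the former H9, and a terminal alkene whose double-bonded carbons are C9 and C5, with the changed group still on C9.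

Every barrier below is an electronic energy in the gas phase; both members' barriers are counted from the reactant at its lowest located minimum; no lower barrier is named where the two lie within 1.0 kcal/mol; each structure is the one optimised at B3LYP-D3(BJ)/def2-SVP, whatever the level of its energy.

The 3,3-dimethylbutyl member comes to a barrier of 46.7 kcal/mol at B3LYP-D3(BJ)/def2-SVP, the 3,3,3-trifluoropropyl member to one of 47.0 kcal/mol; with 0.3 kcal/mol between the two, the barriers are too close to call.

At B3LYP-D3(BJ)/def2-TZVP, the 3,3-dimethylbutyl member has a barrier of 43.9 kcal/mol and the 3,3,3-trifluoropropyl member one of 45.7 kcal/mol: the two lie 1.8 kcal/mol apart, and the 3,3-dimethylbutyl member has the lower barrier.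

The barriers move by -2.8 kcal/mol for the 3,3-dimethylbutyl member and by -1.3 kcal/mol for the 3,3,3-trifluoropropyl member between B3LYP-D3(BJ)/def2-SVP and B3LYP-D3(BJ)/def2-TZVP: the gap (the 3,3,3-trifluoropropyl member's barrier less the 3,3-dimethylbutyl member's) goes from +0.3 kcal/mol to +1.8 kcal/mol and so moves by 1.5 kcal/mol.

With 157 pairs of 169 reactions of this class counted, the same change of level moves a barrier by 1.2 kcal/mol in the median and a pair's gap by 0.5 kcal/mol, sizes without sign; eight of ten gaps move by 1.2 kcal/mol or less; the order that is called at B3LYP-D3(BJ)/def2-SVP, in 105 pairs, stands at B3LYP-D3(BJ)/def2-TZVP in 94, is turned round in none and is too close to call in 11; the count takes in this pair too.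

When a further pair of the class is taken up, the gap at B3LYP-D3(BJ)/def2-TZVP is usually found within 1.2 kcal/mol of the gap at B3LYP-D3(BJ)/def2-SVP; the barriers themselves move at least twice as far: 1.2 kcal/mol in the median against 0.5 kcal/mol; how true either level is lies outside these numbers.

The gap of this pair moves by 1.5 kcal/mol, which lies beyond the 1.2 kcal/mol that covers eight cases of ten; the order of the two is too close to call at B3LYP-D3(BJ)/def2-SVP and called at B3LYP-D3(BJ)/def2-TZVP, with the 3,3-dimethylbutyl member the lower.

How often such an estimate holds was counted on some computed cases of the class; for further cases it may hold less often.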